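Which bonds are made and which bonds change in the step `CO[CH:5]=[C:2]=O.CC(C)[C:9](C)=[C:1]=O>>CO[C@H:5]1[C:2](=O)[C@@:9](C)(C(C)C)[C:1]1=O`, and what barrier does the calculation give for it? As drawn, from left to right, this step is a [2+2] cycloaddition of two ketenes to a cyclobutane-1,3-dione.

C5-C1 and C2-C9 have to be made, and C5-C2 and C9-C1 have to give up their double-bond order; the list of changes holds these four bonds. The reactants are two ketenes, each with a chain of carbon, carbon and oxygen joined by two double bonds. The one on the left is methoxyketene, `CO[CH:5]=[C:2]=O`. Its terminal carbon, C5, carries a hydrogen atom and a methoxy group, and its central carbon, C2, carries the ketene oxygen. The other is isopropylmethylketene, `CC(C)[C:9](C)=[C:1]=O`. Its terminal carbon, C9, carries a methyl group and an isopropyl group and has no hydrogen atom, and its central carbon, C1, carries the ketene oxygen.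

The new bonds cross between the two molecules, each joining the terminal carbon of one ketene to the central carbon of the other. C5 forms a new bond to C1, and C9 forms a new bond to C2. C5-C2 drops to a single bond, and C9-C1 drops to a single bond. The product, `CO[C@H:5]1[C:2](=O)[C@@:9](C)(C(C)C)[C:1]1=O`, has a new ring of four carbon atoms. Its two carbonyl carbons, C2 and C1, stand opposite each other in that ring. C5 now bears the hydrogen atom and the methoxy group on a ring carbon, and C9 is a quaternary ring carbon with the methyl and isopropyl groups. Both C5 and C9 are drawn as stereocentres.

The geometries come from B3LYP-D3(BJ)/def2-SVP; the barriers, electronic energies in the gas phase, count from the separated molecules. +0.1 kcal/mol: by so much this step's barrier moves from M06-2X/def2-TZVP, 18.4 kcal/mol, to ωB97M-V/def2-TZVP, 18.5 kcal/mol. For that change the class's median is -0.4 kcal/mol over 99 steps computed alike; eight of ten lie between -1.3 kcal/mol and +0.2 kcal/mol; this step lies inside that span. A small median move, -0.4 kcal/mol: on a next step of this class computed alike allow for 0.9 kcal/mol around the barrier at M06-2X/def2-TZVP with the median added: so near the sum came to the barrier at ωB97M-V/def2-TZVP in eight of ten or more of these steps. On this step itself 18.4 kcal/mol with the median added gives 18.0 kcal/mol, 0.5 kcal/mol from the 18.5 kcal/mol at ωB97M-V/def2-TZVP: within that allowance.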